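`N#CC[N:2]=[N+:6]=[N-:5].CC(=O)N[C:7](C)=[CH2:8]`

Question: which bonds change when the azide and the alkene below combine, and how is the barrier of that step to be stated?

On N2 of the azide `N#CC[N:2]=[N+:6]=[N-:5]` sits a cyanomethyl group, whose methylene carbon links N2 to the cyano group. N2, N6 and N5 form a chain of three nitrogen atoms, with a formal positive charge on N6 and a formal negative charge on N5, which bears no substituent. On the alkene `CC(=O)N[C:7](C)=[CH2:8]`, C7 bears a methyl group and the nitrogen of an acetamido group, while C8 is a methylene end with two hydrogens and no other substituent. The reaction as drawn is `N#CC[N:2]=[N+:6]=[N-:5].CC(=O)N[C:7](C)=[CH2:8]>>CC(=O)N[C@@:7]1(C)[N:5]=[N:6][N:2](CC#N)[CH2:8]1`. The step drawn here, read from left to right, is a 1,3-dipolar cycloaddition of an azide to an alkene.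

Two bonds form, and each joins one end of the nitrogen chain to one end of the alkene. N2, the nitrogen that bears the cyanomethyl group, bonds to the methylene end: N2-C8 forms. N5, the terminal nitrogen, bonds to the carbon that bears the methyl and acetamido groups: N5-C7 forms. C8-C7 drops to a single bond, and N2-N6 drops to a single bond. N6-N5 is drawn as a double bond on both sides of the arrow. No bond breaks as drawn and no atom leaves, so the two molecules become one. The cyano group, the acetamido group and the methyl group stay as they are drawn.

New in the product is a ring of five atoms, N2, N6, N5, C7 and C8, with the formal charges gone. In it N2 bears the cyanomethyl group, C8 is a ring methylene, and C7 bears four different neighbours: the methyl group, the acetamido nitrogen, N5 and C8, in the one configuration drawn.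

B3LYP-D3(BJ)/def2-SVP for energies, geometries and harmonic frequencies alike, ideal gases at 298.15 K and 1 atm each; in this class two molecules meet at the saddle point, and barriers count from the separated molecules. From electronic to Gibbs free energy a barrier adds three changes: zero-point energy, thermal enthalpy, and entropy times minus the temperature. A correction of +15.2 kcal/mol leads from 11.4 kcal/mol in electronic energy to 26.6 kcal/mol in free energy. The entropy term alone comes to +14.6 kcal/mol: at the saddle point two molecules move as one unit, and free motion has turned into vibration. 470 reactions of the class are counted: their median correction is +13.9 kcal/mol, and four of five run from +12.9 kcal/mol to +15.1 kcal/mol; here it lies over that range. Among these reactions a correction of +13.9 kcal/mol brought the electronic barrier to the one in free energy, within a margin of 1.2 kcal/mol, in at least four cases in five. Here: 25.3 kcal/mol by the sum, 26.6 kcal/mol by the calculation: 1.3 kcal/mol apart, outside the margin.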